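The question is how high the barrier of the step `COC(=O)C[C:9]#[N+:4][S-:7].CC(=O)[C:3]#[CH:8]>>COC(=O)C[c:9]1[n:4][s:7][c:3](C(C)=O)[cH:8]1` lies and what its transition state looks like.

The forecaster could see the two structures, the bonds that change, the level and the medium; it could see no number of the calculation. As drawn, from left to right, this step is a 1,3-dipolar cycloaddition of a nitrile sulfide to an alkyne. Partner A is `COC(=O)C[C:9]#[N+:4][S-:7]`, which bears N4, S7 and C9, and partner B is `[CH:8]#[C:3]C(C)=O`, which bears C3 and C8.

In partner A a methyl ester is linked through a methylene group to C9, which is triple-bonded to N4. N4 carries S7, and the drawing puts a positive charge on nitrogen and a negative charge on sulfur. In partner B, C3 bears the acetyl group and is triple-bonded to C8, which carries the terminal hydrogen. The two bonds that form are C9-C8 and S7-C3. C9-N4 and C8-C3 are drawn as triple bonds on the left and stand inside the ring on the right. The drawn product holds a five-membered ring with one nitrogen and one sulfur in it. Its acetyl group stands on the ring carbon joined to sulfur, and its ester-bearing methylene stands on the ring carbon joined to nitrogen.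

The forecaster expected the acetyl group to polarise the alkyne and give C8 the larger share of the empty orbital. It expected C3 to hold a developing negative charge through the carbonyl. The forecaster reasoned that the small, hard carbon C9 would draw close to C8 at the transition state. The forecaster thought sulfur large and polarizable, and it expected S7-C3 to stay the longer of the two. The forecaster reasoned that the sulfur-carbon bond would be long by nature even in the product. The forecaster argued that a high-energy dipole would ease the electronic barrier, and it expected the cost of bringing two molecules together to push the free-energy barrier up. The forecaster judged the step strongly exergonic, and it concluded that the transition state would be central.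

Along the path the bonds change in one stage. The optimised saddle point has a C9-C8 distance of 2.25 Å at the transition state, and the forecast of 2.20 Å for C9-C8 is 0.05 Å shorter than the calculated value and counts as a hit. The sulfur end of the new ring stands at an S7-C3 distance of 2.91 Å. The forecast of 2.60 Å for S7-C3 is 0.31 Å shorter than the calculated value. For scale, the ring at the close of the step has a C9-C8 distance of 1.43 Å at the product end of the path and an S7-C3 distance of 1.74 Å.

Next comes the height of the barrier. Energies are given in free energy (low modes after Grimme, 1 M) at ωB97M-V/def2-TZVP//B3LYP-D3(BJ)/def2-SVP in the gas phase, unless something else is named, and a barrier is counted from the separated molecules. On the geometries optimised at B3LYP-D3(BJ)/def2-SVP, the saddle point's and those of the minima on both sides, the barrier in free energy (low modes after Grimme, 1 M) above the separated molecules in the gas phase comes to 12.9 kcal/mol at B3LYP-D3(BJ)/def2-SVP, 18.3 kcal/mol at M06-2X/6-31G(d), 12.9 kcal/mol at PBE0-D3(BJ)/def2-SVP, 15.2 kcal/mol at PBE0-D3(BJ)/def2-TZVP and 18.7 kcal/mol at ωB97M-V/def2-TZVP. The blind forecast of 23.0 kcal/mol for the barrier in free energy (low modes after Grimme, 1 M) above the separated molecules at ωB97M-V/def2-TZVP//B3LYP-D3(BJ)/def2-SVP in the gas phase lies 4.3 kcal/mol over the calculated value. Over the whole step the calculation has a reaction energy in free energy (low modes after Grimme, 1 M) between the separate, relaxed molecules of the two sides at ωB97M-V/def2-TZVP//B3LYP-D3(BJ)/def2-SVP in the gas phase that comes to -76.2 kcal/mol.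

Reaching the saddle point deforms both partners, and the electronic distortion energy of partner A at B3LYP-D3(BJ)/def2-SVP in the gas phase, 12.1 kcal/mol, is larger than that of partner B, 4.9 kcal/mol. Against this stands an electronic interaction energy of -16.4 kcal/mol between the two distorted partners at the transition state at B3LYP-D3(BJ)/def2-SVP in the gas phase. Among the frontier orbitals, partner A has the HOMO of partner A at -5.8 eV at B3LYP-D3(BJ)/def2-SVP and the LUMO of partner A at -0.6 eV at B3LYP-D3(BJ)/def2-SVP. Partner B has the HOMO of partner B at -7.4 eV at B3LYP-D3(BJ)/def2-SVP and the LUMO of partner B at -1.8 eV at B3LYP-D3(BJ)/def2-SVP. The gap from the HOMO of partner B to the LUMO of partner A at B3LYP-D3(BJ)/def2-SVP, 6.8 eV, is larger than the gap from the HOMO of partner A to the LUMO of partner B at B3LYP-D3(BJ)/def2-SVP, 4.1 eV.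

Charge and bond order remain. By bond order is meant the Wiberg bond order in the IAO basis, by charge the IAO charge, at B3LYP-D3(BJ)/def2-SVP. Between the two molecules, partner A has given up 0.09 e of charge at the transition state, and partner B has taken up 0.09 e of charge at the transition state. How far have the new bonds come at the saddle point? The structure there has a C9-C8 bond order of 0.24 at the transition state and an S7-C3 bond order of 0.16. On average the two forming bonds stand at 16% of their change in bond order. The blind forecast that the transition state would be central does not hold: the transition state is early.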